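How high is the barrier for this step, and how long is the new bond at the transition state: `c1(cncnc1)/C(=C/c1c(c[c:8](N2C[C@H](CNC(C)=O)OC2=O)[cH:2][cH:5]1)F)F.[CH3:7]>>[CH:5]1=C(/C=C(/c2cncnc2)F)C(=C[C:8](N2C[C@@H](OC2=O)CNC(=O)C)[C@H:2]1[CH3:7])F`?

Let us begin as a forecaster begins, with nothing but the structures. The forecaster pictured the ring turning into a cyclohexadienyl radical, with spin spread over C8, C5 and the fluorine-bearing carbon. The forecaster assumed that a methyl radical would be fairly unselective and only weakly polar. It reasoned that the barrier should resemble the one for addition to a simple benzene ring, lowered a little by the substituents. It argued that the ring nitrogen on C8 could stabilise the developing radical there, even with its lone pair partly tied up by the carbamate carbonyl. It judged that the fluorine would have a small effect, since its lone-pair donation and inductive pull should largely offset each other. The forecaster thought that the fluorovinyl pyrimidine group would give little direct delocalisation from its nodal position. It expected an open approach to C2, with only mild interference from the nitrogen substituent. The forecaster reasoned that joining two species into one would add an entropy penalty to the electronic barrier, and that this would give its free-energy figure.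

It expected the step to release energy while giving up the aromatic ring. It reasoned that the transition state should therefore be early to moderately early, and that the forming bond C2-C7 should remain long.

Now for what the calculation holds. The drawing shows an addition of a small carbon radical to a carbon of a six-membered aromatic ring. A neural network potential named OrbMol v2 gave the energies and structures. As for the energies, the scale is gas-phase free energy (Grimme's treatment of low modes, at 298 K and 1 atm), from the separated molecules.

The computation yields a barrier of 18.5 kcal/mol. The blind forecast of 17.0 kcal/mol for the barrier ended up 1.5 kcal/mol too low. The step as drawn comes with a -2.2 kcal/mol reaction energy, between the separated, relaxed molecules of both sides. The barrier belongs to one initial conformer.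

Now the geometry, and here it helps to read the drawn structures once more. In the substrate C2 carries a hydrogen and sits in the ring between C8 and C5, and C8 bears the ring nitrogen. In the product C2 carries the methyl group as well: C2-C7 forms, and C8-C2 and C2-C5 each drop to a single bond.

Take the ring bond to the nitrogen-bearing carbon, where the computation gives C8-C2 at 1.40 Å at the start of the path, C8-C2 measuring 1.42 Å in the transition state and C8-C2 measuring 1.51 Å at the product end. The other ring bond at C2 shows a C2-C5 length of 1.38 Å at the reactant end, C2-C5 measuring 1.41 Å at the saddle and C2-C5 measuring 1.50 Å at the path's end.

That leaves the new bond. The optimised structures have C2-C7 of length 1.55 Å at the path's end and C2-C7 measuring 2.17 Å in the transition state. The guess of 2.30 Å for C2-C7 proved 0.13 Å too long. The potential approximates ωB97M-V with def2-TZVPD. To match DFT on similar steps, the energy of the separated reactants was raised by four tenths of a kcal/mol.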